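The forecaster thought of a three-atom dipole and a two-atom partner on seeing the drawing. The drawing is `C[C:8]1=[N+:1]([O-:2])CCC1.C/[CH:5]=[CH:4]\C=O>>C[C@:8]12CCC[N:1]1[O:2][C@@H:4](C=O)[C@H:5]2C`.

The step drawn here, read from left to right, is a 1,3-dipolar cycloaddition of a nitrone to an alkene.

Partner A is `C[C:8]1=[N+:1]([O-:2])CCC1`, which bears N1, O2 and C8, and partner B is `C/[CH:5]=[CH:4]\C=O`, which bears C4 and C5.

What can be read off the structures? In partner A, C8 carries a methyl group and is double-bonded to N1, which bears the positive charge, while O2 on N1 bears the negative charge. In partner B, C5 carries a methyl group, C4 carries the formyl group, and C5 and C4 are joined by a double bond. Two bonds form, C8-C5 and O2-C4, and they close a ring of five atoms: C8, N1, O2, C4 and C5. C8-N1 drops to a single bond, and so does C5-C4.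

Which new bond should be the shorter at the transition state? The forecaster reasoned that the formyl group would pull electron density out of the double bond. It thought this would make C5 the more electrophilic end of the alkene. It mistook C8 for the more nucleophilic end of the dipole, which in a nitrone is the oxygen. The forecaster expected C8-C5 to run ahead of O2-C4, with O2-C4 noticeably longer at the saddle point. It argued that the conjugation of the formyl group on C4 would be given up only at a late stage. It wrongly assumed that a forming carbon-oxygen bond would be longer and weaker by nature, though carbon-oxygen single bonds are normally shorter than carbon-carbon ones and about as strong.

How high should the climb be? The forecaster reasoned that an activated alkene would make the addition facile. It thought a quaternary centre at C8 would cost energy. It expected the methyl group on C5 to add to that cost. It guessed a figure for the electronic barrier by balancing these features.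

Where on the path should the transition state stand? The forecaster reasoned that a strongly exothermic step should reach its saddle point before the midpoint of bond formation. It thought the uneven growth of the two bonds would push the saddle point somewhat later. It concluded that the transition state would be central.

How long are the new bonds in the optimised structure? The calculation reaches a saddle point with a single imaginary frequency of 450i cm-1. Its geometry has a C8-C5 distance of 1.97 Å at the transition state. The forecast of 2.10 Å for C8-C5 proved 0.13 Å too long, which counts as a hit. The bond to oxygen stands at an O2-C4 distance of 2.16 Å. The forecast of 2.35 Å for O2-C4 proved 0.19 Å too long. The ring then closes with a C8-C5 distance of 1.58 Å at the product end of the path and an O2-C4 distance of 1.43 Å.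

What is the state of the bonding at that saddle point? Bond orders are Wiberg bond orders in the IAO basis and charges are IAO charges, at B3LYP-D3(BJ)/def2-SVP. The new bonds appear as C8-C5 with a bond order of 0.54 at the transition state and O2-C4 with a bond order of 0.32. Of the bonds already present in the partners, the structure has C8-N1 with a bond order of 1.19, C5-C4 with a bond order of 1.33 and N1-O2 with a bond order of 1.28. C8-C5 has covered 57% of the way to its product bond order, and O2-C4 has covered 33% of the way to its product bond order. On average the two forming bonds stand at 45% of their change in bond order. The blind forecast that the transition state would be central holds: the saddle point is central.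

How evenly do the two new bonds share the motion across the saddle point? The structure carries a synchronicity of 0.73 at the transition state. C8-C5 makes up 82% of the stretching of the two forming bonds in the imaginary mode, and O2-C4 makes up 18% of the stretching of the two forming bonds in the imaginary mode.

Which pair of frontier orbitals lies closer, and which way does charge travel? The gap from the HOMO of partner B to the LUMO of partner A at B3LYP-D3(BJ)/def2-SVP, 6.7 eV, is larger than the gap from the HOMO of partner A to the LUMO of partner B at B3LYP-D3(BJ)/def2-SVP, 3.6 eV. At the saddle point, partner A has given up 0.12 e of charge at the transition state, and partner B has taken up 0.12 e of charge at the transition state.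

What does the whole step give back? Here the level is ωB97M-V/def2-TZVP//B3LYP-D3(BJ)/def2-SVP in the gas phase, energies are told in electronic energy and a barrier is measured from the separated molecules, save where something else is named. The step comes to a -26.9 kcal/mol reaction energy at ωB97M-V/def2-TZVP//B3LYP-D3(BJ)/def2-SVP in the gas phase, in electronic energy, between the separate, relaxed molecules of the two sides.

What does it cost to bring the partners into shape at the saddle point? The 21.6 kcal/mol of electronic energy to distort partner A, the 15.5 kcal/mol of electronic energy to distort partner B and the electronic interaction energy of -30.2 kcal/mol between them add up to the barrier of 6.9 kcal/mol in electronic energy above the separated molecules at B3LYP-D3(BJ)/def2-SVP in the gas phase. The electronic distortion energy of partner B at B3LYP-D3(BJ)/def2-SVP in the gas phase, 15.5 kcal/mol, is smaller than that of partner A, 21.6 kcal/mol.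

What happens when a continuum surrounds the molecules? Going from the gas phase to the SMD (solvation model based on density) continuum model of toluene at B3LYP-D3(BJ)/def2-SVP, in electronic energy, raises the barrier, counted from the separated molecules, by 2.9 kcal/mol. For the other medium, going from the gas phase to the SMD (solvation model based on density) continuum model of acetonitrile at B3LYP-D3(BJ)/def2-SVP, in electronic energy, raises the barrier, counted from the separated molecules, by 3.6 kcal/mol.

How high is the climb itself? Keeping the structures of the saddle point and of the minima on both sides as B3LYP-D3(BJ)/def2-SVP gave them, the barrier in electronic energy above the separated molecules in the gas phase is 6.9 kcal/mol at B3LYP-D3(BJ)/def2-SVP, 7.1 kcal/mol at B3LYP-D3(BJ)/6-31G(d), 8.5 kcal/mol at M06-2X/6-31G(d), 11.8 kcal/mol at ωB97X-D/6-311+G(d,p) and 12.8 kcal/mol at ωB97M-V/def2-TZVP. The blind forecast of 16.0 kcal/mol for the barrier in electronic energy above the separated molecules at ωB97M-V/def2-TZVP//B3LYP-D3(BJ)/def2-SVP in the gas phase proved 3.2 kcal/mol too high.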